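`C=C[C:6](C(=O)OC)=[N+:1]=[N-:2].N#CC[C:3]#[CH:7]>>C=C[C@@:6]1(C(=O)OC)[N:1]=[N:2][CH:7]=[C:3]1CC#N`

`C=C[C:6](C(=O)OC)=[N+:1]=[N-:2].FC(F)[C:3]#[CH:7]>>C=C[C@:6]1(C(=O)OC)[N:1]=[N:2][CH:7]=[C:3]1C(F)F`

As drawn, from left to right, either reaction is a 1,3-dipolar cycloaddition of a diazo compound to an alkyne.

The single change: the alkyne has a cyanomethyl group on C3 in the cyanomethyl member and a difluoromethyl group on C3 in the difluoromethyl member. The rest of the drawing is shared. The diazo compound is the same molecule in both: C6 bears a vinyl group, a methyl ester and the diazo unit, with N1 bonded to C6 and N2 at the end of the chain. Both alkynes are terminal, with a hydrogen on C7. In the cyanomethyl member, a methylene end is joined to C3 and carries the cyano group; in the difluoromethyl member, C3 is joined to a carbon carrying two fluorines and one hydrogen. For both reactions, C6-C3 forms and N2-C7 forms, so two new bonds close a ring. C6-N1 drops to a single bond, and C3-C7 drops to a double bond. The varied group sits directly on C3, an atom of a new bond, and none of its own atoms is a reacting atom. Each product is a five-membered ring of C6, N1, N2, C7 and C3, with the vinyl group and the ester both on C6.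

All barriers here are electronic energies from one level, B3LYP-D3(BJ)/def2-SVP; for either member a barrier is the height above the separated molecules; the energies in both media rest on the geometries optimised in the gas phase; a gap is called only where it is larger than 1.0 kcal/mol.

In the gas phase, the cyanomethyl member has a barrier of 13.8 kcal/mol and the difluoromethyl member one of 12.4 kcal/mol; between the two lies a gap of 1.4 kcal/mol, the difluoromethyl member being the lower.

For the cyanomethyl member the barrier in a conductor-like polarizable continuum model of acetonitrile is 16.5 kcal/mol, for the difluoromethyl member it is 14.4 kcal/mol: the two lie 2.1 kcal/mol apart, and the difluoromethyl member has the lower barrier.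

The barriers move by +2.7 kcal/mol for the cyanomethyl member and by +2.0 kcal/mol for the difluoromethyl member between the gas phase and the conductor-like model of acetonitrile: the gap (the difluoromethyl member's barrier less the cyanomethyl member's) goes from -1.4 kcal/mol to -2.1 kcal/mol and so moves by 0.7 kcal/mol.

Among 326 counted pairs that 312 reactions of the class form, a gap moves by 0.6 kcal/mol in the median where a barrier moves by 1.5 kcal/mol (sizes alone), and by 1.4 kcal/mol or less in eight pairs of ten; the order that is called in the gas phase, in 225 pairs, stands in the conductor-like model of acetonitrile in 203, is turned round in 1 and is too close to call in 21; the count takes in this pair too.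

Where a further pair of the class comes in, the gap in the conductor-like model of acetonitrile is usually found within 1.4 kcal/mol of the gap in the gas phase; the barriers themselves move at least twice as far: 1.5 kcal/mol in the median against 0.6 kcal/mol; how true the continuum model is lies outside these numbers.

This pair's own move of the gap, 0.7 kcal/mol, lies within the 1.4 kcal/mol that covers eight cases of ten; and the order stands: the lower barrier is the difluoromethyl member's in the gas phase and in the conductor-like model of acetonitrile.

How often such an estimate holds was counted on some computed cases of the class; for further cases it may hold less often.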